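Notes to self on one step, as drawn: `C1CC(CCN1)c1c(Cc2cc3c(cc2)cccc3)c([O-:5])no1.C[CH2:7][Br:6]>>c1(C2CCNCC2)onc([O:5][CH2:7]C)c1Cc1ccc2ccccc2c1.[Br-:6]`. The substrate holds a five-membered ring with a nitrogen and an oxygen side by side. O5 bears the negative charge and sits on the ring carbon next to that nitrogen. The other neighbour of that carbon carries a naphthylmethyl group. C7 in the bromoethane is a methylene carbon bearing a methyl group and Br6. So O5-C7 forms and C7-Br6 breaks.

The change drawn is a substitution of halide by an aryloxide.

One would expect a weak nucleophile for an anion, since the charge on O5 should be spread over the ring. The forecaster reasoned that the electronegative ring oxygen would draw further density away. It reasoned that O5 must localise charge to bond, and it expected a barrier clearly higher than for a simple alkoxide. The methyl group on C7 should also raise the barrier compared with a methyl halide. The forecaster judged the anion to be stabilised and the step to be not strongly exothermic. It expected a transition state fairly central to somewhat late. The forecaster guessed a length for each of the two bonds on those grounds.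

What does the saddle point look like? The computed structure has lengths of 2.07 Å for O5-C7 and 2.45 Å for C7-Br6 in the transition state. The forecast of 2.00 Å for O5-C7 turned out 0.07 Å too short. On the bromine side, the guess of 2.40 Å for C7-Br6 turned out 0.05 Å too short. For comparison, the reactant side shows a C7-Br6 separation of 1.98 Å at the reactant end, and the product side shows O5-C7 at 1.46 Å at the product end of the path. The geometry around C7 comes with an angle O5-C7-Br6 of 163° at the transition state.

How far has each bond changed in that picture? Wiberg bond orders and charges come from GFN2-xTB. The saddle point carries a bond order of 0.31 for O5-C7 at the saddle and a bond order of 0.52 for C7-Br6. Which partner gives electrons? In the calculation, the substrate has given up charge at the transition state, and the bromoethane has taken up charge at the saddle point.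

Now the energy.

The origin of both energies and geometries is OrbMol v2, which is a neural network potential. Note the convention: the scale is gas-phase free energy (low modes treated after Grimme, 298 K, 1 atm), from the partners' complex, unless noted. The step comes out with a 15.3 kcal/mol barrier. The blind forecast of 19.0 kcal/mol for the barrier proved 3.7 kcal/mol too high. The path was followed from one starting conformer. The potential approximates ωB97M-V in def2-TZVPD.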